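`[OH-:7].C[CH:2](C)[N+:9](C)(C)C`

The carbon C2 in `C[CH:2](C)[N+:9](C)(C)C` carries two methyl groups and one hydrogen, and its fourth bond goes to N9. That nitrogen bears three methyl groups of its own and a positive formal charge. The partner `[OH-:7]` is an anion with its negative charge on O7. Drawn as a whole, the step is `[OH-:7].C[CH:2](C)[N+:9](C)(C)C>>C[CH:2](C)[OH:7].C[N:9](C)C`. The new bond O7-C2 forms and C2-N9 breaks, so two ions give two neutral molecules, `CC(C)O` and `CN(C)C`. As drawn, from left to right, this step is a bimolecular nucleophilic substitution at an onium salt by an anion.

How high should the climb from the complex be, and where should the path end? The forecaster reasoned that the methyl groups on C2 would obstruct the approach of O7 from the side opposite the nitrogen, and mistakenly thought the same of those on N9, which lie out of the way on the leaving group's side. Against that, the forecaster argued that the attraction between anion and cation would pull the partners together. The cationic leaving group should make C2-N9 cheaper to stretch. The forecaster assumed that the continuum would mute some of the attraction in the starting complex. The products were expected to lie below the complex. The forecaster reasoned that a strong carbon-oxygen bond would replace a weaker carbon-nitrogen bond to a quaternary centre. The loss of both charges should add to that gain.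

What height does the calculation assign to the saddle point? What follows is electronic energy at ωB97M-V/def2-TZVP on geometries from B3LYP-D3(BJ)/ma-def2-SVP (with p functions on hydrogen) in a conductor-like polarizable continuum model of acetonitrile, with each barrier counted from the complex of the two partners, wherever nothing else is named; the geometries were optimised in that medium too. The step has a barrier that comes to 28.2 kcal/mol in electronic energy above the complex of the two partners at ωB97M-V/def2-TZVP//B3LYP-D3(BJ)/ma-def2-SVP (with p functions on hydrogen) in a conductor-like polarizable continuum model of acetonitrile. The blind forecast of 20.0 kcal/mol for the barrier in electronic energy above the complex of the two partners at ωB97M-V/def2-TZVP//B3LYP-D3(BJ)/ma-def2-SVP (with p functions on hydrogen) in a conductor-like polarizable continuum model of acetonitrile came out 8.2 kcal/mol too low.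

Does that one figure say all there is to say about the barrier? The same saddle point can be quoted in several kinds of energy, each of them correct, and the next question is what each kind makes of it. The vibrations of the molecules are the next thing to count. Once zero-point energy enters, the step shows a barrier that comes to 26.1 kcal/mol in electronic energy with zero-point energy above the complex of the two partners at ωB97M-V/def2-TZVP//B3LYP-D3(BJ)/ma-def2-SVP (with p functions on hydrogen) in a conductor-like polarizable continuum model of acetonitrile. Thermal energy comes next. Enthalpy gives a barrier that comes to 25.9 kcal/mol in enthalpy above the complex of the two partners at ωB97M-V/def2-TZVP//B3LYP-D3(BJ)/ma-def2-SVP (with p functions on hydrogen) in a conductor-like polarizable continuum model of acetonitrile.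

What about the quantity that speaks to the speed of the step? The free energy of activation is the difference in Gibbs energy between the saddle point and the starting minimum, the quantity that sets the rate of a step in transition-state theory. The harmonic treatment of every vibration yields a barrier that comes to 27.0 kcal/mol in free energy (harmonic, 1 atm) above the complex of the two partners at ωB97M-V/def2-TZVP//B3LYP-D3(BJ)/ma-def2-SVP (with p functions on hydrogen) in a conductor-like polarizable continuum model of acetonitrile.

How much hangs on the softest vibrations? Those low modes get a separate treatment after Grimme, and the step then shows a barrier that comes to 26.4 kcal/mol in free energy (low modes after Grimme, 1 atm) above the complex of the two partners at ωB97M-V/def2-TZVP//B3LYP-D3(BJ)/ma-def2-SVP (with p functions on hydrogen) in a conductor-like polarizable continuum model of acetonitrile.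

Which standard state is chosen is the last question of this kind. At the molar standard state the harmonic treatment yields a barrier that comes to 27.0 kcal/mol in free energy (harmonic, 1 M) above the complex of the two partners at ωB97M-V/def2-TZVP//B3LYP-D3(BJ)/ma-def2-SVP (with p functions on hydrogen) in a conductor-like polarizable continuum model of acetonitrile. With the low modes after Grimme, that standard state brings a barrier that comes to 26.4 kcal/mol in free energy (low modes after Grimme, 1 M) above the complex of the two partners at ωB97M-V/def2-TZVP//B3LYP-D3(BJ)/ma-def2-SVP (with p functions on hydrogen) in a conductor-like polarizable continuum model of acetonitrile.

Where does the step lead? The path closes with a reaction energy of -19.4 kcal/mol in electronic energy between the minima at the two ends of the path at B3LYP-D3(BJ)/ma-def2-SVP (with p functions on hydrogen) in a conductor-like polarizable continuum model of acetonitrile. The calculation also gives a reaction energy of -24.4 kcal/mol in electronic energy between the minima at the two ends of the path at ωB97M-V/def2-TZVP//B3LYP-D3(BJ)/ma-def2-SVP (with p functions on hydrogen) in a conductor-like polarizable continuum model of acetonitrile. The blind forecast of -38.0 kcal/mol for the reaction energy in electronic energy between the minima at the two ends of the path at ωB97M-V/def2-TZVP//B3LYP-D3(BJ)/ma-def2-SVP (with p functions on hydrogen) in a conductor-like polarizable continuum model of acetonitrile came out 13.6 kcal/mol too low.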